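Each carbon that reacts in `O=[CH:1][O:6][C:7](=O)[CH:2]=O>>O=[C:7]=[O:6].O=[CH:1][CH:2]=O` carries a doubly bonded oxygen: C1 and C2 are formyl carbons with one hydrogen apiece, and C7 is a carbonyl carbon set between O6 and C2. In this step a carbon-carbon bond forms, a carbon-carbon bond breaks, a carbon-oxygen bond breaks and a carbon-oxygen single bond becomes a double bond; the steps of its class, steps that start from one molecule, taken from two public data sets and computed anew, all share this pattern of bonds between the same elements. The class takes in which changing bonds share an atom and leaves out all else in a structure; in size the members go up to 10 non-hydrogen atoms. The reactant is one open-chain molecule, an anhydride in which O6 bridges the formyl carbon C1 and the carbonyl carbon C7. C1 and C7 each bear two oxygens, and C2 bears one. The second formyl group, at C2, is bonded directly to C7, so the chain holds two adjacent carbonyl carbons. C1 and C2 share no bond in the reactant; O6 and C7 stand between them. C1-C2 forms, a new carbon-carbon bond between the two formyl carbons. C7-C2 breaks, and C1-O6 breaks. C7-O6 rises to a double bond. At the saddle point, C1, C2, C7 and O6 form a ring of four atoms. The products are carbon dioxide, `O=[C:7]=[O:6]`, whose C7 now bears two doubly bonded oxygens, O6 among them, and glyoxal, `O=[CH:1][CH:2]=O`, in which C1 bears C2 in place of O6 and C2 bears C1 in place of C7. In this class one molecule passes through the saddle point; level, geometries and harmonic frequencies: B3LYP-D3(BJ)/def2-SVP; an ideal gas, 298.15 K, 1 atm; barriers count from the minimum at the reactant end of the path. A free energy of activation holds more than the electronic barrier: the changes in zero-point energy and thermal enthalpy, and the entropy change times minus the temperature. In electronic energy the barrier is 59.4 kcal/mol, in free energy 57.1 kcal/mol: this step's correction comes to -2.3 kcal/mol. 101 of this class's steps give a median correction of -2.6 kcal/mol; their middle four fifths span -4.7 kcal/mol to -1.3 kcal/mol; the step told here lies inside that range. To estimate a further step of this class, take 2.6 kcal/mol off its electronic barrier and expect to be within 2.1 kcal/mol, as for at least four in five counted steps. For this step the median correction gives 56.8 kcal/mol, the computed barrier 57.1 kcal/mol: a gap of 0.3 kcal/mol, inside the margin.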